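`C[Si](C)(C)O[C:7]1=[CH:5][C:10](=[O:9])[C:6](=[O:8])[N:2]1C`

A trimethylsilyloxy group sits on C7, a methyl group on N2 and a single hydrogen on C5 of the ring that enters this reaction: `C[Si](C)(C)O[C:7]1=[CH:5][C:10](=[O:9])[C:6](=[O:8])[N:2]1C>>C[Si](C)(C)O/[C:7](=[N:2]\C)[CH:5]=[C:10]=[O:9].[C-:6]#[O+:8]`. The step drawn here, read from left to right, is a loss of carbon monoxide from a pyrrole-2,3-dione to an imidoylketene. The reactant `C[N:2]1[C:6](=[O:8])[C:10](=[O:9])[CH:5]=[C:7]1O[Si](C)(C)C` is a five-membered ring of four carbons and one nitrogen, running N2, C7, C5, C10, C6 and back to N2. C7 and C5 share the ring's carbon-carbon double bond, and N2 is bonded to C7 as well as to C6. C10 and C6 stand next to each other in the ring, and each bears a carbonyl oxygen: O9 on C10, O8 on C6. C6 has three bonded neighbours, N2, C10 and O8, and two of these links are ring bonds. N2 carries no hydrogen: its three neighbours are C6, C7 and the methyl carbon. C7 has no hydrogen either; it bears N2, C5 and the oxygen of the silyloxy group. Two bonds break, N2-C6 and C6-C10, and both belong to C6, which leaves the ring with O8 as carbon monoxide. The C6-O8 bond rises to a triple bond in `[C-]#[O+]`. The remaining four ring atoms stay joined as an open chain, N2, C7, C5, C10. N2-C7 rises to a double bond, C5-C7 drops to a single bond and C10-C5 rises to a double bond. C10-O9 is drawn as a double bond on both sides of the arrow. In `C/[N:2]=[C:7](/[CH:5]=[C:10]=[O:9])O[Si](C)(C)C` C10 bears two double bonds, to C5 and to O9; the methyl group stays on N2, the silyloxy group on C7 and the hydrogen on C5. Barriers from the reactant at its lowest located minimum, in electronic energy, in the gas phase, on geometries optimised at B3LYP-D3(BJ)/def2-SVP. From B3LYP/def2-SVP to B3LYP-D3(BJ)/def2-SVP this step's barrier goes from 45.2 kcal/mol to 44.8 kcal/mol: by -0.4 kcal/mol. Over 84 steps of the class, computed alike, that change has a median of -0.5 kcal/mol; its middle eight tenths run from -1.0 kcal/mol to -0.1 kcal/mol: this step lies inside that span. The class's median move, -0.5 kcal/mol, is small: what counts on a next step of this class computed alike is the allowance: the barrier at B3LYP/def2-SVP with the median added came within 0.5 kcal/mol of the barrier at B3LYP-D3(BJ)/def2-SVP in eight of ten or more of these steps. Held against this step: the sum, 44.7 kcal/mol, lies 0.1 kcal/mol from the barrier at B3LYP-D3(BJ)/def2-SVP, 44.8 kcal/mol: inside the allowance.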